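Look at the left side of `C(c1[c:2]([O-:5])c(C#N)cc(C(=O)N2CCc3ccccc23)c1)#N.[CH3:4][Br:1]>>C(#N)c1[c:2](c(C#N)cc(C(N2c3c(cccc3)CC2)=O)c1)[O:5][CH3:4].[Br-:1]`. O5 carries the negative charge and sits on ring carbon C2. Both ring neighbours of C2 bear a cyano group, and the ring carbon opposite C2 bears an amide group. In the bromomethane, C4 is the methyl carbon, bonded to Br1. What has to change between the two sides? O5-C4 forms and C4-Br1 breaks.

What happens here is a halide displacement at carbon by an aryloxide.

Now, what is the barrier? And when someone quotes you one number for it, which kind of energy is that, and from which zero is it counted? For our first number, the scale is gas-phase electronic energy, from the separated molecules, except where stated. Behind both geometries and energies stands OrbMol v2, a neural network potential.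

So what does the saddle point cost you in bare electronic energy? You get a barrier that comes to 16.4 kcal/mol above the separate molecules, in electronic energy. The barrier rests on a single initial conformer.

What happens when you change the kind of energy? Take free energy next, with low modes treated after Grimme. That treatment places each vibration between an oscillator and a free rotor, closer to the rotor the softer the vibration. Can you see the effect at once? The barrier measured from the isolated molecules goes up by 12.0 kcal/mol once free energy (298 K, 1 atm, Grimme's treatment of low modes) is used instead of electronic energy. You now quote a barrier that comes to 28.4 kcal/mol above the separate molecules, in free energy.

And the zero? With two partners, you can count from the molecules apart or from the bound pair. Which one did you mean? Counting from the complex of the two partners instead of the separate molecules adds 7.9 kcal/mol to the electronic barrier. There you find a barrier that comes to 24.3 kcal/mol above the complex of both partners, in electronic energy. The same zero in free energy carries a barrier that comes to 25.8 kcal/mol above the partners' complex, in free energy. The potential imitates ωB97M-V in def2-TZVPD.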